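`Fc1cc(F)c[n:1]c1.Clc1ccc([C:9](=[O:2])[O:5][OH:8])cc1`

I start with the ring, which has six atoms. N1 is the ring nitrogen, and it carries no substituent. Each neighbour of N1 is a ring carbon bearing hydrogen. The two fluorines stand on the next carbons along, one on each side.

Now the partner. O8 carries H8 and is bonded to O5. O5 is bonded to C9, and C9 also holds O2 as its carbonyl oxygen. C9 is attached to a benzene ring, with chlorine at the position opposite.

Here is the whole step: `Fc1cc(F)c[n:1]c1.Clc1ccc([C:9](=[O:2])[O:5][OH:8])cc1>>Fc1cc(F)c[n+:1]([O-:8])c1.Clc1ccc([C:9]([OH:2])=[O:5])cc1`

As drawn, from left to right, this step is an oxidation of a pyridine at nitrogen to its N-oxide by a peracid.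

I read the changes off the drawing. N1-O8 forms. H8-O2 forms. O8-H8 breaks. O8-O5 breaks. O5-C9 rises to a double bond, and C9-O2 drops to a single bond.

The saddle point and the minima on both sides were optimised at B3LYP-D3(BJ)/def2-SVP in the gas phase. Two other levels are single points on those geometries: M06-2X/6-311+G(d,p) and M06-2X/6-31G(d). How high is the barrier at the geometry's own level? What does each single point give? How far does each stand from the geometry's own level?

Here the level is B3LYP-D3(BJ)/def2-SVP in the gas phase, energies are told in electronic energy and a barrier is measured from the separated molecules, save where something else is named.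

I begin with the optimising level, where the calculation gives a barrier of 14.0 kcal/mol above the separated molecules, in electronic energy at B3LYP-D3(BJ)/def2-SVP in the gas phase. Next come the single points. The saddle point carries a barrier of 26.0 kcal/mol above the separated molecules, in electronic energy at M06-2X/6-311+G(d,p)//B3LYP-D3(BJ)/def2-SVP in the gas phase. I take the other basis set, and the step shows a barrier of 26.2 kcal/mol above the separated molecules, in electronic energy at M06-2X/6-31G(d)//B3LYP-D3(BJ)/def2-SVP in the gas phase.

Now the two sides of the step. I begin again with the optimising level, which yields a reaction energy that comes to -24.6 kcal/mol between the separate, relaxed molecules of the two sides, in electronic energy at B3LYP-D3(BJ)/def2-SVP in the gas phase. The next single point has a reaction energy that comes to -22.7 kcal/mol between the separate, relaxed molecules of the two sides, in electronic energy at M06-2X/6-311+G(d,p)//B3LYP-D3(BJ)/def2-SVP in the gas phase. The remaining one has a reaction energy that comes to -20.4 kcal/mol between the separate, relaxed molecules of the two sides, in electronic energy at M06-2X/6-31G(d)//B3LYP-D3(BJ)/def2-SVP in the gas phase.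

I still owe the gap between each single point and the optimising level, barrier by barrier. With B3LYP-D3(BJ)/def2-SVP as the reference, M06-2X/6-311+G(d,p)//B3LYP-D3(BJ)/def2-SVP gives a barrier, counted from the separated molecules, that is 12.0 kcal/mol higher, in electronic energy in the gas phase. I put the same question to the other single point. With B3LYP-D3(BJ)/def2-SVP as the reference, M06-2X/6-31G(d)//B3LYP-D3(BJ)/def2-SVP gives a barrier, counted from the separated molecules, that is 12.2 kcal/mol higher, in electronic energy in the gas phase.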